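Drawn with labels on the reacting atoms, the two partners and the product are `O=[C:6]=[C:9](Cl)Cl.FC(F)[C:4]#[CH:3]>>O=[C:6]1[C:9](Cl)(Cl)[C:4](C(F)F)=[CH:3]1`. In the ketene, C6 holds the oxygen by a double bond and is doubly bonded to C9 as well, and C9 carries two chlorine atoms. In the alkyne, C4 and C3 are joined by a triple bond. C4 bears the difluoromethyl group, and C3 bears one hydrogen. Neither C6 nor C9 carries a hydrogen, so C3 is the one reacting atom that has a hydrogen on it. Each of the four reacting carbons thus has its own neighbours: the oxygen on C6, two chlorines on C9, the two fluorines one carbon away from C4, and the hydrogen on C3.

The step drawn here, read from left to right, is a [2+2] cycloaddition of a ketene with an alkyne to a cyclobutenone.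

Two bonds form, and each links one carbon of the ketene with one carbon of the alkyne. C9-C4 joins the carbon with the two chlorines to the carbon with the difluoromethyl group. C6-C3 joins the carbonyl carbon to the carbon with the hydrogen. C9-C6 is drawn double on the left and single on the right, and C3-C4 is drawn triple on the left and double on the right. The product as drawn has a four-membered ring that keeps the carbonyl oxygen, the two chlorines and the difluoromethyl group.

Now the path itself, from the reactant end toward the product end. The level is B3LYP-D3(BJ)/def2-SVP in the gas phase, the energies are given in electronic energy and a barrier is counted from the complex of the two partners, unless something else is named. Bond orders are Wiberg bond orders in the IAO basis. The atoms to watch are C9 and C4, and C6 and C3. The point at 1% of the stretch of the path in which the bonds change has an electronic energy at B3LYP-D3(BJ)/def2-SVP in the gas phase of 13.1 kcal/mol above the complex of the two partners, with 3.00 Å for C9-C4 (bond order 0.01), 2.35 Å for C6-C3 (0.10).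

Where does the transition state lie? The transition state is reached at 18% of the stretch of the path in which the bonds change.

How high is the barrier? The calculation finds a 20.8 kcal/mol barrier at B3LYP-D3(BJ)/def2-SVP in the gas phase, in electronic energy, above the complex of the two partners. Beside it stands a 26.2 kcal/mol barrier at ωB97M-V/def2-TZVP//B3LYP-D3(BJ)/def2-SVP in the gas phase, in electronic energy, above the complex of the two partners.

Which of the two new bonds has come further at the transition state? C6-C3 is further along than C9-C4 at the transition state.

How far has the pair of them come by their bond orders? The two forming bonds have made 30% of their change in bond order at the transition state, on average: by that measure (under 40% early, over 60% late) it is early; where it lies on the way, in per cent of the stretch, is another measure.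

Do C9-C4 and C6-C3 form together, or one after the other? Along the path C6-C3 changes before C9-C4. C6-C3 is half changed at 18% of the stretch of the path in which the bonds change, and C9-C4 is half changed at 67% of that stretch. The path runs in two stages through a single transition state, with no minimum between them.

Once more the atoms C9 and C4, and C6 and C3: the point at 99% of the stretch of the path in which the bonds change has an electronic energy at B3LYP-D3(BJ)/def2-SVP in the gas phase of 15.5 kcal/mol below the complex of the two partners, with 1.69 Å for C9-C4 (bond order 0.91), 1.49 Å for C6-C3 (0.99). At 99% of that stretch the path is not yet at its end: the energy there lies 36.9 kcal/mol above the minimum at the product end of the path. The step as a whole carries a reaction energy of -52.4 kcal/mol at B3LYP-D3(BJ)/def2-SVP in the gas phase, in electronic energy, between the minima at the two ends of the path.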